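The question is what barrier each alkene geometry shows when this cyclic sulfone loses sulfur dioxide and opens to a diene, and what distinguishes the two transition states.

The reactant `COC[C:7]1=[CH:1][CH2:6][S:4](=O)(=O)[C@H:2]1c1ccccc1` is a five-membered ring that holds one sulfur atom. S4 carries two oxygen atoms and stands between the two carbons that lose their bond to sulfur, C6 and C2. C6 is a methylene group joined to C1, which carries one hydrogen. C2 bears a hydrogen and the phenyl group, and it is the one stereocentre of the molecule. C7 stands next to C2, bears the methoxymethyl group and is joined to C1 by the ring double bond. The mirror-image reactant `COC[C:7]1=[CH:1][CH2:6][S:4](=O)(=O)[C@@H:2]1c1ccccc1` differs only in the configuration drawn at C2, and either enantiomer can take the path to either alkene geometry.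

Both paths break C6-S4 and C2-S4 and set sulfur dioxide free. In the same step C6-C1 rises to a double bond, C7-C2 rises to a double bond and C1-C7 drops to a single bond. The bonds are thus the same on both paths, and what separates the paths is the geometry of the new alkene. The E-alkene path is `COC[C:7]1=[CH:1][CH2:6][S:4](=O)(=O)[C@H:2]1c1ccccc1>>COC/[C:7]([CH:1]=[CH2:6])=[CH:2]/c1ccccc1.O=[S:4]=O`, and the Z-alkene path ends in `C=C/C(=C/c1ccccc1)COC`.

From the structures, the forecaster expected that the phenyl group on C2 would have to swing one of two ways as the ring opened. It reasoned that the Z-alkene would come from outward rotation into open space. It expected that the E-alkene would need the phenyl group to turn inward, past the hydrogens on C6. The forecaster argued that a large flat ring pushed into the forming diene would cost energy at the saddle point. The forecaster judged that the methoxymethyl group would be a milder neighbour for the outward phenyl group. The forecaster expected that the Z-alkene path would have the lower barrier, and it guessed a definite size for the gap.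

The level is ωB97M-V/def2-TZVP//B3LYP-D3(BJ)/def2-SVP in the gas phase and the energies are given in electronic energy, unless something else is named; a barrier is counted from the reactant at its lowest located minimum. The blind forecast that the Z-alkene path would have the lower barrier holds: the barrier in electronic energy above the reactant at its lowest located minimum at ωB97M-V/def2-TZVP//B3LYP-D3(BJ)/def2-SVP in the gas phase on the Z-alkene path, 32.2 kcal/mol, is lower than that on the E-alkene path, 34.9 kcal/mol. On the size of the separation, the blind forecast of 3.0 kcal/mol for the gap by which the Z-alkene path would lie below the other, both barriers taken in electronic energy above the reactant at its lowest located minimum at ωB97M-V/def2-TZVP//B3LYP-D3(BJ)/def2-SVP in the gas phase, came out 0.3 kcal/mol too large, which counts as a hit.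

Now the two saddle points themselves. Bond orders are Wiberg bond orders in the IAO basis, at B3LYP-D3(BJ)/def2-SVP. The two breaking bonds stand at 2.24 Å for C6-S4 and 2.48 Å for C2-S4 at the E-alkene transition state. On the other path they stand at 2.26 Å for C6-S4 and 2.38 Å for C2-S4 at the Z-alkene transition state. The two paths are about the same in the C6-S4 distance, the mean share of their change in bond order that the two breaking bonds have made and the synchronicity, all at the transition state, and the transition state is central in both paths.

With both saddle points described, the verdict on the barriers can be stated. The Z-alkene path is favoured over the E-alkene path, of the paths computed: the barrier in electronic energy above the reactant at its lowest located minimum at ωB97M-V/def2-TZVP//B3LYP-D3(BJ)/def2-SVP in the gas phase of the Z-alkene path lies 2.7 kcal/mol below that of the E-alkene path.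

The products come next, each beside its sulfur dioxide. The reaction energy in electronic energy between the separate, relaxed molecules of the two sides at ωB97M-V/def2-TZVP//B3LYP-D3(BJ)/def2-SVP in the gas phase on the E-alkene path, 18.3 kcal/mol, and that on the Z-alkene path, 19.0 kcal/mol, are about the same. The saddle points also carry a second pair of barriers. The barrier in electronic energy above the reactant at its lowest located minimum at B3LYP-D3(BJ)/def2-SVP in the gas phase on the E-alkene path, 19.2 kcal/mol, and that on the Z-alkene path, 18.4 kcal/mol, are about the same.

What remains is the bond at the phenyl carbon. C2-S4 at the Z-alkene transition state, 2.38 Å, is shorter than that bond at the E-alkene transition state, 2.48 Å. Does the C2-S4 distance go along with the barrier here?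

In this pair the lower barrier in electronic energy above the reactant at its lowest located minimum at ωB97M-V/def2-TZVP//B3LYP-D3(BJ)/def2-SVP in the gas phase goes with the shorter C2-S4 distance at the transition state.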